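`CC(C)C[C:2](=O)[C@:4]1(C)[CH:6]=[CH:9][CH:3]=[CH:5]1`

Take the bonds that have to be made and broken, C2-C6 and C2-C4, and find them in the reaction as drawn: `CC(C)C[C:2](=O)[C@:4]1(C)[CH:6]=[CH:9][CH:3]=[CH:5]1>>CC(C)C[C:2](=O)[C@H:6]1[C:4](C)=[CH:5][CH:3]=[CH:9]1`. As drawn, from left to right, this step is a [1,5]-sigmatropic shift of an acyl group around a cyclopentadiene ring.

What is the reactant? You have a ketone whose carbonyl carbon, C2, joins a ring to an open chain. The ring is a five-membered carbon ring of C4, C6, C9, C3 and C5, a cyclopentadiene with its double bonds between C6 and C9 and between C3 and C5. C9-C3 is the single bond that links those two double bonds. C4 is the one ring carbon outside them. It bears a methyl group and the acyl group and, despite the stereo mark in the drawing, is not a stereocentre, as its two ring branches differ only in their labels. C2 holds its oxygen and a methylene group, and that methylene leads to a carbon with two methyl groups.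

Which ring atom receives C2? It is C6, a ring neighbour of C4, which bears one hydrogen. C2-C4 breaks and C2-C6 forms. How many ring bonds change their order? Four. C6-C9 drops to a single bond, and so does C3-C5. C9-C3 rises to a double bond, and so does C4-C5.

The product is again a cyclopentadiene and a ketone. What is new in it is the bond C2-C6: C6 is now the ring carbon outside the two double bonds, bearing its hydrogen and the acyl group, and it is drawn as a stereocentre. C4 keeps its methyl group and is now a doubly bonded ring carbon.

Gas phase, electronic energies, barriers from the reactant at its lowest located minimum; the geometries come from B3LYP-D3(BJ)/def2-SVP. The barrier of this step: 19.0 kcal/mol at B3LYP-D3(BJ)/def2-SVP; 21.7 kcal/mol at ωB97M-V/def2-TZVP; the move, +2.7 kcal/mol. The class's own record, 136 steps computed alike: a median move of +2.2 kcal/mol, eight of ten from 0.0 kcal/mol to +3.3 kcal/mol: this step lies inside that span. The barrier at B3LYP-D3(BJ)/def2-SVP with the class's median added came within 2.2 kcal/mol of the barrier at ωB97M-V/def2-TZVP in eight of ten or more of these steps: allow for as much on a next step of the class. On this step itself 19.0 kcal/mol with the median added gives 21.2 kcal/mol, 0.5 kcal/mol from the 21.7 kcal/mol at ωB97M-V/def2-TZVP: within that allowance; with nothing added the two barriers lie 2.7 kcal/mol apart; this step is one of the 136 steps counted.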